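Both reactions start from the same azide, `C[Si](C)(C)[N:1]=[N+:7]=[N-:8]`, with the trimethylsilyl group on N1. One alkyne is `[CH:9]#[C:6]c1c(F)c(F)c(F)c(F)c1F` and the other is `[CH:9]#[C:6]c1ccc(Cl)cc1`. In each alkyne, C9 carries hydrogen and C6 carries the aryl ring. Drawn for the pentafluorophenyl member, the reaction is `C[Si](C)(C)[N:1]=[N+:7]=[N-:8].Fc1c(F)c(F)c([C:6]#[CH:9])c(F)c1F>>C[Si](C)(C)[n:1]1[n:7][n:8][c:6](-c2c(F)c(F)c(F)c(F)c2F)[cH:9]1`. N1-C9 forms, N8-C6 forms, and a ring of five atoms closes.

What is changed, and where does it sit? The one change is the aryl group: pentafluorophenyl in one member, 4-chlorophenyl in the other. It stands directly on C6, an atom that gains a bond.

What should that change do? From the structures one would expect the five fluorines to pull density out of the ring and out of the triple bond. The 4-chlorophenyl group was thought to leave the alkyne close to an ordinary arylacetylene. The forecaster reasoned that the pentafluorophenyl alkyne would have a lower empty orbital and would be a better acceptor for the azide's filled orbital. The forecaster concluded that the pentafluorophenyl member would have the lower barrier, and it guessed a size for the gap.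

Unless something else is named, an energy here is an electronic energy at ωB97M-V/def2-TZVP on geometries from B3LYP-D3(BJ)/def2-SVP in the gas phase and a barrier is counted from the complex of the two partners. The blind forecast that the pentafluorophenyl member would have the lower barrier holds: the barrier in electronic energy above the complex of the two partners at ωB97M-V/def2-TZVP//B3LYP-D3(BJ)/def2-SVP in the gas phase for the 4-chlorophenyl member, 28.0 kcal/mol, is higher than that for the pentafluorophenyl member, 26.7 kcal/mol. On the size of the gap, the blind forecast of 3.0 kcal/mol for the gap by which the pentafluorophenyl member would lie below the other, both barriers taken in electronic energy above the complex of the two partners at ωB97M-V/def2-TZVP//B3LYP-D3(BJ)/def2-SVP in the gas phase, came out 1.7 kcal/mol too large, which counts as a hit. From one member to the other, the barrier in electronic energy above the complex of the two partners at ωB97M-V/def2-TZVP//B3LYP-D3(BJ)/def2-SVP in the gas phase of the 4-chlorophenyl member lies 1.3 kcal/mol above that of the pentafluorophenyl member.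

How far have the new bonds come at each transition state? The charges are IAO charges and the bond orders are of Wiberg's kind, in the IAO basis, at B3LYP-D3(BJ)/def2-SVP. Both new bonds end on the alkyne carbons, and C6 bears the changed group. The transition state is early in both members. Within the 4-chlorophenyl member, at the transition state of the 4-chlorophenyl member, N1-C9 and N8-C6 are about equally far along. The two members are about the same in the mean share of their change in bond order that the two forming bonds have made, the charge on N1, the charge on N8 and the charge on C6, all at the transition state.

How evenly do the two bonds change? The synchronicity at the transition state of the pentafluorophenyl member, 0.86, is smaller than that at the transition state of the 4-chlorophenyl member, 0.93.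

What about the carbon that carries hydrogen, next to the changed site? In the calculation, the charge on C9 at the transition state of the 4-chlorophenyl member, -0.19 e, is more negative than that at the transition state of the pentafluorophenyl member, -0.15 e.

Where does the step end? The reaction energy in electronic energy between the minima at the two ends of the path at ωB97M-V/def2-TZVP//B3LYP-D3(BJ)/def2-SVP in the gas phase for the pentafluorophenyl member, -62.5 kcal/mol, and that for the 4-chlorophenyl member, -62.9 kcal/mol, are about the same.

One more look at the barriers remains. The pentafluorophenyl member shows a 25.6 kcal/mol barrier in electronic energy above the complex of the two partners at B3LYP-D3(BJ)/def2-SVP in the gas phase for the pentafluorophenyl member. The 4-chlorophenyl member shows a 24.8 kcal/mol barrier in electronic energy above the complex of the two partners at B3LYP-D3(BJ)/def2-SVP in the gas phase for the 4-chlorophenyl member.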